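`CC/[CH:6]=[N+:8](/C)[O-:9].CC(=O)N[CH:2]=[CH2:7]`

What stays the same in both reactions? The dipole `CC/[CH:6]=[N+:8](/C)[O-:9]` is the same molecule each time, and so is its way of meeting an alkene: C6 bonds to the methylene end C7, O9 bonds to C2, and a ring of five atoms closes, C6, N8, O9, C2 and C7. Two bonds form, C6-C7 and O9-C2. C6-N8 drops to a single bond, and so does C7-C2.

One thing differs, the group on C2. The acetamido member has the alkene `CC(=O)N[CH:2]=[CH2:7]`, with the group joined through its nitrogen. The methoxycarbonyl member has the alkene `COC(=O)[CH:2]=[CH2:7]`, with the group joined through its carbonyl carbon. C2 is itself an atom that gains a bond, and the change sits directly on it.

What has to be known now? How high is each barrier? Does the change reach only O9-C2, or also C6-C7 at the other end of the alkene? Does the reaction energy move with the barrier?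

An energy means nothing until its terms are fixed: unless the sentence names something else, read every energy as electronic energy at ωB97M-V/def2-TZVP on geometries from B3LYP-D3(BJ)/def2-SVP in the gas phase and every barrier as measured from the separated molecules. In the calculation, from the methoxycarbonyl member to the acetamido member the barrier in electronic energy above the separated molecules at ωB97M-V/def2-TZVP//B3LYP-D3(BJ)/def2-SVP in the gas phase goes up by 5.7 kcal/mol, from 9.3 kcal/mol to 15.0 kcal/mol.

A pair of barriers says nothing yet about the structures at the top, and those have to be inspected one at a time. Each transition state is endo. Any claim about how far a bond has come needs a scale as well: bond orders are Wiberg bond orders in the IAO basis, at B3LYP-D3(BJ)/def2-SVP.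

The bond to inspect is O9-C2, the one that reaches the changed atom, and the optimised structures also carry C6-C7. The acetamido member shows lengths of 2.09 Å for C6-C7 and 2.24 Å for O9-C2 at the transition state of the acetamido member. The methoxycarbonyl member shows lengths of 2.03 Å for C6-C7 and 2.25 Å for O9-C2 at the transition state of the methoxycarbonyl member. Set side by side, the two members are about the same in the O9-C2 distance, the share of its change in bond order that C6-C7 has made and the share of its change in bond order that O9-C2 has made, all at the transition state.

What of the bond at the other end of the alkene? C6-C7 at the transition state of the acetamido member, 2.09 Å, is longer than that bond at the transition state of the methoxycarbonyl member, 2.03 Å.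

Which of the two new bonds has come further in the methoxycarbonyl member? In the calculation, C6-C7 is further along than O9-C2 at the transition state of the methoxycarbonyl member.

Where on the path do these saddle points stand? The transition state is early in both members.

And where does the step end? The reaction energy in electronic energy between the separate, relaxed molecules of the two sides at ωB97M-V/def2-TZVP//B3LYP-D3(BJ)/def2-SVP in the gas phase for the methoxycarbonyl member, -30.6 kcal/mol, and that for the acetamido member, -31.0 kcal/mol, are about the same.

One check remains for a sceptic: the same two barriers at the level that supplied the geometries. The barrier in electronic energy above the separated molecules at B3LYP-D3(BJ)/def2-SVP in the gas phase for the methoxycarbonyl member, 2.4 kcal/mol, is lower than that for the acetamido member, 7.9 kcal/mol.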